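`CC(=O)O[C:4](=[CH2:5])[CH2:1][O:6][C:8]#[N:2]`

Six atoms make up the ring in which the bonds change at the transition state: C5, C4, C1, O6, C8 and N2, labelled in `CC(=O)O[C:4](=[CH2:5])[CH2:1][O:6][C:8]#[N:2]>>CC(=O)O[C:4]([CH2:5][N:2]=[C:8]=[O:6])=[CH2:1]`. As drawn, from left to right, this step is a [3,3]-sigmatropic rearrangement of an allylic cyanate or thiocyanate to an isocyanate or isothiocyanate. In the reactant these atoms form an open chain, with C5 doubly bonded to C4, C4 joined to C1, C1 joined to O6, O6 joined to C8, and C8 triply bonded to N2. The acetoxy group sits on C4 and lies outside the chain. The two chain ends are C5 and N2, and N2-C5 forms to close the ring. O6-C1 breaks. C4-C5 drops to a single bond, while C1-C4 rises to a double bond. C8-O6 rises to a double bond, and N2-C8 drops to a double bond. The product carries the isocyanate group on C5.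

How high is the saddle point on this path? From which point on the reactant side is its height counted, and what happens to the number when the same structures are taken to other levels? For what follows, the level is ωB97M-V/def2-TZVP//B3LYP-D3(BJ)/def2-SVP in the gas phase and the energies are given in electronic energy, unless something else is named; a barrier is counted from the reactant at its lowest located minimum. On this convention, the calculation arrives at a barrier above the reactant at its lowest located minimum, in electronic energy at ωB97M-V/def2-TZVP//B3LYP-D3(BJ)/def2-SVP in the gas phase that comes to 20.9 kcal/mol.

One molecule rearranges here, and the path has a minimum at its reactant end, which is a starting point of its own. Counted from there, the same saddle point stands at a barrier above the minimum at the reactant end of the path, in electronic energy at ωB97M-V/def2-TZVP//B3LYP-D3(BJ)/def2-SVP in the gas phase that comes to 21.3 kcal/mol.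

The next question concerns the level. One set of structures, the saddle point and the minima on both sides as optimised at B3LYP-D3(BJ)/def2-SVP, gives a barrier in electronic energy above the reactant at its lowest located minimum in the gas phase of 18.7 kcal/mol at B3LYP-D3(BJ)/def2-SVP, 21.7 kcal/mol at PBE0-D3(BJ)/def2-SVP, 20.5 kcal/mol at ωB97X-D/6-311+G(d,p), 24.7 kcal/mol at ωB97X-D/def2-SVP and 20.9 kcal/mol at ωB97M-V/def2-TZVP. Each of three levels can then be read against the one that produced the geometries. Set against B3LYP-D3(BJ)/def2-SVP, PBE0-D3(BJ)/def2-SVP//B3LYP-D3(BJ)/def2-SVP raises the barrier, counted from the reactant at its lowest located minimum, by 3.0 kcal/mol, both in electronic energy in the gas phase. In the same way, set against B3LYP-D3(BJ)/def2-SVP, ωB97X-D/def2-SVP//B3LYP-D3(BJ)/def2-SVP raises the barrier, counted from the reactant at its lowest located minimum, by 6.0 kcal/mol, both in electronic energy in the gas phase. The third comparison is this: set against B3LYP-D3(BJ)/def2-SVP, ωB97X-D/6-311+G(d,p)//B3LYP-D3(BJ)/def2-SVP raises the barrier, counted from the reactant at its lowest located minimum, by 1.8 kcal/mol, both in electronic energy in the gas phase.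

Where does the step lead? The step shows a -32.7 kcal/mol reaction energy between the minima at the two ends of the path, in electronic energy at B3LYP-D3(BJ)/def2-SVP in the gas phase. The calculation returns a -27.8 kcal/mol reaction energy between the minima at the two ends of the path, in electronic energy at ωB97M-V/def2-TZVP//B3LYP-D3(BJ)/def2-SVP in the gas phase.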